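Student: If I carry this one saddle point over to other levels of theory, what becomes of its barrier?

Tutor: Start with the ring of reacting atoms, and for that we need the step as drawn: `[N-:5]=[N+:8]=[O:2].Fc1ccc([C:7]#[CH:9])cc1>>Fc1ccc(-[c:7]2[n:5][n:8][o:2][cH:9]2)cc1`. At the saddle point the reacting atoms form a ring of five atoms: N5, N8, O2, C9 and C7. Read the two partners separately. N5, N8 and O2 make a chain, with a formal negative charge on N5 and a formal positive charge on N8. The other partner has a carbon-carbon triple bond between C7 and C9; C7 bears the fluorophenyl ring and C9 bears a hydrogen. The ends of the chain meet the ends of that triple bond: O2-C9 forms and N5-C7 forms, so two bonds form in the step.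

The step drawn here, read from left to right, is a 1,3-dipolar cycloaddition of nitrous oxide to an alkyne.

The saddle point and the minima on both sides were optimised at B3LYP-D3(BJ)/def2-SVP in the gas phase, and every other level here is a single point on those geometries. How high is the saddle point, then, and how far does that figure differ from one level to the next? And what of the energy between the two ends of the step?

Let us fix the convention: energies are given in electronic energy at B3LYP-D3(BJ)/def2-SVP in the gas phase and a barrier is counted from the separated molecules, unless something else is named. The geometry's own level places the saddle point at a barrier that comes to 24.4 kcal/mol in electronic energy above the separated molecules at B3LYP-D3(BJ)/def2-SVP in the gas phase. Keep its basis set and take the next name, and the calculation has a barrier that comes to 28.8 kcal/mol in electronic energy above the separated molecules at B3LYP/def2-SVP//B3LYP-D3(BJ)/def2-SVP in the gas phase. Return to the first name and exchange the basis set, and there stands a barrier that comes to 22.6 kcal/mol in electronic energy above the separated molecules at B3LYP-D3(BJ)/6-31G(d)//B3LYP-D3(BJ)/def2-SVP in the gas phase. Two further functionals share one basis set between them. The first of the pair brings a barrier that comes to 33.1 kcal/mol in electronic energy above the separated molecules at M06-2X/def2-TZVP//B3LYP-D3(BJ)/def2-SVP in the gas phase. The second brings a barrier that comes to 29.9 kcal/mol in electronic energy above the separated molecules at ωB97M-V/def2-TZVP//B3LYP-D3(BJ)/def2-SVP in the gas phase.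

Now the two ends of the step, taken in the same order of names. The geometry's own level returns a -44.3 kcal/mol reaction energy in electronic energy between the separate, relaxed molecules of the two sides at B3LYP-D3(BJ)/def2-SVP in the gas phase. The next name on that basis set has a -40.2 kcal/mol reaction energy in electronic energy between the separate, relaxed molecules of the two sides at B3LYP/def2-SVP//B3LYP-D3(BJ)/def2-SVP in the gas phase. With the basis set exchanged, we read a -48.6 kcal/mol reaction energy in electronic energy between the separate, relaxed molecules of the two sides at B3LYP-D3(BJ)/6-31G(d)//B3LYP-D3(BJ)/def2-SVP in the gas phase. The pair that shares a basis set brings a -41.7 kcal/mol reaction energy in electronic energy between the separate, relaxed molecules of the two sides at M06-2X/def2-TZVP//B3LYP-D3(BJ)/def2-SVP in the gas phase. Its second member brings a -44.7 kcal/mol reaction energy in electronic energy between the separate, relaxed molecules of the two sides at ωB97M-V/def2-TZVP//B3LYP-D3(BJ)/def2-SVP in the gas phase.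

So much for the levels one at a time. Now set each barrier beside that of the geometry's own level, again in the same order.

In electronic energy in the gas phase, the change from B3LYP-D3(BJ)/def2-SVP to B3LYP/def2-SVP//B3LYP-D3(BJ)/def2-SVP raises the barrier, counted from the separated molecules, by 4.4 kcal/mol. For the exchanged basis set, in electronic energy in the gas phase, the change from B3LYP-D3(BJ)/def2-SVP to B3LYP-D3(BJ)/6-31G(d)//B3LYP-D3(BJ)/def2-SVP lowers the barrier, counted from the separated molecules, by 1.8 kcal/mol. Then comes the pair, and in electronic energy in the gas phase, the change from B3LYP-D3(BJ)/def2-SVP to M06-2X/def2-TZVP//B3LYP-D3(BJ)/def2-SVP raises the barrier, counted from the separated molecules, by 8.7 kcal/mol. Finally, in electronic energy in the gas phase, the change from B3LYP-D3(BJ)/def2-SVP to ωB97M-V/def2-TZVP//B3LYP-D3(BJ)/def2-SVP raises the barrier, counted from the separated molecules, by 5.5 kcal/mol.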